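`[Pd:6]<-1(<-[CH2:3]=[CH2:2]1)(<-[P:4](C)(C)C)([c:5]1cccc(-c2nnc(o2)-c2cc3c(cc(cc3)[N+]([O-])=O)o2)c1)[Br:1]`

Next to Pd6 sit an ethene, held side-on through C2 and C3, and a benzene ring, bonded to the metal through C5. That ring carries an oxadiazole at the meta position, and the oxadiazole links it to a benzofuran whose benzene part bears a nitro group: `[Pd:6]<-1(<-[CH2:3]=[CH2:2]1)(<-[P:4](C)(C)C)([c:5]1cccc(-c2nnc(o2)-c2cc3c(cc(cc3)[N+]([O-])=O)o2)c1)[Br:1]>>[Pd:6]<-1<-2([CH2:2][CH2:3][c:5]32[cH]1ccc(c3)-c1nnc(-c2oc3c(c2)ccc([N+]([O-])=O)c3)o1)(<-[P:4](C)(C)C)[Br:1]`. The ligands on Pd6 at the start include trimethylphosphine and bromide. The step is the shift of an aryl carbon from palladium to a bound alkene. As drawn, C5-C3 forms, Pd6-C3 breaks and Pd6-C5 loosens. OrbMol v2 (a neural network potential) gave both energies and geometries. On Pd6, C5 lies opposite Br1 at the start and C2 opposite P4 at the end; forms with the ligands rearranged were left out. The alkene starts in the plane of the other ligands, so no turn from an upright form is in the barrier. In the drawing of the final form, C2 is bonded to Pd6, C3 to C5, and C2-C3 joins the metal to the ring as a saturated link.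

The forecaster had the structures, the type of step, the method and a remark on the start, but no number. The forecaster took the metal for a neutral centre, less electrophilic than a cationic analogue, and reasoned that it gripped and activated the alkene less strongly. It still counted two features in favour of the shift: the alkene needed little reorganisation beside C5, and the strong phosphine donor opposite the alkene weakened its hold on the metal. The bromide opposite C5 left the bond from metal to aryl carbon fairly strong, it judged, but the ring could tilt its pi system towards C3 and let C5 migrate while partly bonded to both the metal and C3. It treated the remote oxadiazole and nitrobenzofuran groups as mild electron withdrawers that made the aryl slightly less nucleophilic, and as too far away to matter by their size, and it settled on a moderate barrier. The forecaster judged a new carbon-carbon sigma bond in place of the alkene pi bond strongly favourable, and it reasoned that the alkyl product recovered only part of the lost bonding through side-on contact with the ipso and ortho ring carbons. For the saddle point it pictured a typical ring-like arrangement of the migrating atoms, with the bond from metal to C5 only slightly stretched, as the ring stayed attached.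

The answer now turns to the results, with geometry first. C5-C3 stands at 1.94 Å at the top of the barrier, against 2.73 Å in the starting form and 1.52 Å in the final form; for C5-C3 at the transition state the forecast stood at 2.00 Å, 0.06 Å too long. Pd6-C5 is 2.01 Å in the starting form and 2.12 Å at the top of the barrier; the guess for Pd6-C5 in the transition structure, 2.10 Å, was 0.02 Å too short. In the starting form Pd6-C3 is 2.36 Å, at the top of the barrier 2.33 Å, in the final form 2.68 Å, and Pd6-C2 passes from 2.08 Å at the top of the barrier to 2.03 Å in the final form. C2-C3 is 1.35 Å in the starting form, 1.43 Å at the top of the barrier and 1.52 Å in the final form. Pd6-P4 goes from 2.26 Å through 2.33 Å at the top of the barrier to 2.41 Å, while in the starting form Pd6-Br1 is 2.54 Å, at the top of the barrier 2.47 Å, in the final form 2.44 Å. In the starting form the angle C5-Pd6-C2 is 109°, at the top of the barrier 88°. The ring that moved stays on Pd6 at the end, side-on through C5 and its neighbour.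

OrbMol v2 was fitted to ωB97M-V/def2-TZVPD, and a small network taught at this level on similar steps corrected its electronic energies. The last part of the answer deals with energy. Gas-phase electronic energy is meant, counted from the starting minimum, unless noted. The step requires a climb of 17.2 kcal/mol in electronic energy to the saddle point. The barrier comes from one initial conformer. On the barrier in electronic energy the forecaster gave 15.5 kcal/mol, which is 1.7 kcal/mol too low. The profile also contains a barrier of 19.0 kcal/mol in free energy (298 K, one atmosphere, low modes after Grimme). Thermal terms come from the potential without the correction. In free energy at 298 K the end lies at -2.0 kcal/mol against the start. Counted from the start, the final form is 3.4 kcal/mol lower in electronic energy. The profile further gives 20.6 kcal/mol in electronic energy for the reverse step. The guess for end minus start in electronic energy, -13.0 kcal/mol, turned out 9.6 kcal/mol too low.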